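What do the drawn structures say before any number is asked for? In `N[O:9][CH3:6]` the oxygen O9 carries an amino group on one side and the methyl carbon C6 on the other. In `C[C:8](C)=[CH2:2]` the carbon C8 bears two methyl groups and is doubly bonded to the methylene carbon C2, which bears only hydrogens. The product is `C[C:8](C)([CH2:2][O:9]N)[CH3:6]`, one molecule.

Which bonds have to change? C6-O9 breaks. C6-C8 forms, and O9-C2 forms. C8-C2 drops to a single bond. The four reacting atoms C6, O9, C2 and C8 make up a ring of four at the transition state.

What would one think of this with no computer at hand? The forecaster reasoned that a saturated methyl group handed over in a four-membered arrangement should overlap poorly with its old and its new partner at once. It reasoned that the pi bond would have to be given up while the new sigma bonds were only partly made, so the climb was expected to be costly. The forecaster thought that the two methyl groups on C8 would steady positive character there, and that the amino group would make O9 somewhat nucleophilic toward C2. Both effects were expected to trim the barrier a little. For the geometry, the forecaster pictured C6-O9 and O9-C2 at one and the same stretched distance. It reasoned that a breaking bond at such a distance should have given up much of its bond order while a forming one would have won only a fraction, so the cleavage was expected to be the further along of the two.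

How long are the three bonds at the saddle point? The calculation gives lengths of 2.39 Å for C6-C8 and 1.84 Å for O9-C2 and 2.06 Å for C6-O9 at the transition state. On the breaking bond: the forecast of 2.05 Å for C6-O9 was 0.01 Å too short, which counts as a hit. On the oxygen's new bond: the forecast of 2.05 Å for O9-C2 was 0.21 Å too long.

Lengths of different kinds of bond are hard to set against one another, and a sceptic wants a common scale. A word on that scale: the charges are IAO charges and the bond orders are of Wiberg's kind, in the IAO basis, at B3LYP-D3(BJ)/def2-SVP on the data set's geometries. On how far each bond has come: C6-O9 has made 57% of its change in bond order at the transition state, and O9-C2 has made 51% of its change in bond order. For the carbon-carbon bond, C6-C8 has made 42% of its change in bond order. On the two bonds at oxygen: the blind forecast that C6-O9 would be further along than O9-C2 at the transition state has the numbers leaning in its favour: they put C6-O9 ahead, though not by enough on every measure for a firm call. What of the former double bond? The calculation gives a bond order of 1.39 for C8-C2 at the transition state.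

Which side does the saddle point look like? Over the whole ring, on average the three forming and breaking bonds stand at 50% of their change in bond order, and this is a central transition state.

Does positive charge gather on the substituted carbon? The calculation finds C8 with a charge of -0.01 e at the transition state, next to C2 with a charge of -0.15 e.

Only now the energies, and what must be known about them is how they are counted: what follows is electronic energy at B3LYP-D3/TZVP in the gas phase wherever nothing else is named, with each barrier counted from the separate reactants, each as the data set optimised it on its own. Bond orders and charges are ours, at B3LYP-D3(BJ)/def2-SVP on the geometries of the RGD1 data set; the energies are that set's own, at B3LYP-D3/TZVP; the set assigned the saddle point to this reaction with a trained classifier, and it reports no path followed from it at a DFT level. How high is the climb? The calculation gives a 68.4 kcal/mol barrier in electronic energy at B3LYP-D3/TZVP in the gas phase (above the separate reactants, each as the data set optimised it on its own). On that height: the blind forecast of 58.0 kcal/mol for the barrier in electronic energy at B3LYP-D3/TZVP in the gas phase (above the separate reactants, each as the data set optimised it on its own) was 10.4 kcal/mol too low. How do the two sides compare? The calculation gives a -23.1 kcal/mol reaction energy in electronic energy at B3LYP-D3/TZVP in the gas phase (between the molecules of the two sides, each as the data set optimised it on its own). And the way back? For it the calculation gives a reverse barrier in electronic energy at B3LYP-D3/TZVP in the gas phase (above the product as the data set optimised it on its own) that comes to 91.5 kcal/mol. A second calculation, at the more reliable ωB97M-V/def2-TZVP//B3LYP-D3(BJ)/def2-SVP and with each molecule at its lowest located minimum, gives this step a forward barrier of 78.8 kcal/mol.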